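Which groups sit on or next to the reacting atoms? In `C[C:9]#[N+:7][S-:8]` a methyl group sits on C9, the carbon end of the chain C9, N7, S8, and neither N7 nor S8 carries a further group. As drawn, N7 bears a formal positive charge and S8 a formal negative charge. In `CCN(C)[C:6]#[N:4]` the reacting unit is the triple bond N4-C6. C6 carries an amino nitrogen, and that nitrogen bears one methyl group and one ethyl group. N4 stands at the end of the molecule and carries no group.

What change links these two molecules? The reaction as drawn is `C[C:9]#[N+:7][S-:8].CCN(C)[C:6]#[N:4]>>CCN(C)[c:6]1[s:8][n:7][c:9](C)[n:4]1`. The step drawn here, read from left to right, is a 1,3-dipolar cycloaddition of a nitrile sulfide to a nitrile.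

Which atoms meet? Two bonds form. C9 of the nitrile sulfide joins N4 of the nitrile, and C9-N4 is a new bond. S8 of the nitrile sulfide joins C6 of the nitrile, and S8-C6 is a new bond. The carbon end of the one partner thus meets the nitrogen end of the other, and the sulfur end meets the carbon that bears the amino group. As drawn, no bond breaks.

What becomes of the two triple bonds? C9-N7 is drawn as a triple bond in the nitrile sulfide, and N4-C6 as a triple bond in the nitrile. In the product, each of them stands as a bond of the ring, between the same two atoms as in its reactant.

What does the product look like? The structure `CCN(C)[c:6]1[n:4][c:9](C)[n:7][s:8]1` holds a five-membered ring. Going round it, one meets C6, S8, N7, C9 and N4, and then C6 again. The formal charges of the nitrile sulfide are absent from this drawing.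

Where do the groups end up? The methyl group stays on C9, and the amino nitrogen with its methyl and ethyl groups stays on C6. Both groups stand outside the ring. N4 lies between the two substituted ring carbons on one side, and S8 and N7 lie between them on the other.

A bond's progress is the share made of its change in Wiberg bond order from end to end of the path; the energies, electronic, in the gas phase, at B3LYP-D3(BJ)/def2-SVP, count from the complex of the two partners.

The barrier comes to 14.6 kcal/mol, the reaction energy to -48.1 kcal/mol.

The saddle point in numbers: C9-N4 2.08 Å (bond order 0.27) and S8-C6 2.79 Å (bond order 0.20).

The 55 steps of its class, computed alike, have a median of 20% for how far the two forming bonds have come at the saddle point, and eight of ten lie between 17% and 22%; here it is 20% on the mean: this step lies inside that span.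

These steps split at their median reaction energy, -51.7 kcal/mol: the more downhill half has its saddle points at a median of 18%, the other half at 21%: in this class the bonds have come less far at the saddle points of the more downhill steps; this step is of the less downhill half.

Three classes computed alike, in the order of their median reaction energies, each with that median and with the median of how far the bonds have come at its saddle points: this step's own class, 55 steps: -51.7 kcal/mol, 20%; 470 steps of the kind a 1,3-dipolar cycloaddition of an azide to an alkene: -20.4 kcal/mol, 35%; 494 steps of the kind a retro-hetero-Diels-Alder loss of carbon dioxide from a 3,6-dihydro-2-pyranone to a diene: -0.4 kcal/mol, 53%.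

On a next step of this step's class allow for 3 points to either side of the class's median: eight of ten or more of its steps lie within that; less far the more downhill that next step is.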